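`[BH3-:5][NH3+:4].Fc1ccc([C:8](C2CC2)=[O:9])cc1`

The bonds to be made are H5-C8 and H4-O9, and the bonds to be broken are B5-H5 and H4-N4, in the reaction as drawn: `[BH3-:5][NH3+:4].Fc1ccc([C:8](C2CC2)=[O:9])cc1>>[BH2:5][NH2:4].Fc1ccc([C@H:8](C2CC2)[OH:9])cc1`. The step drawn here, read from left to right, is a transfer of two hydrogens from an amine borane to a carbonyl group. The amine borane `[BH3-:5][NH3+:4]` is ammonia borane, with a formal positive charge on N4 and a formal negative charge on B5. Each of these two atoms carries three hydrogens; H4 is the one on N4 that changes partner, and H5 is the one on B5 that changes partner. The ketone `[O:9]=[C:8](c1ccc(F)cc1)C1CC1` has its carbonyl group between a cyclopropyl ring of three carbons and a benzene ring that bears fluorine para to the carbonyl carbon C8, and O9 is the carbonyl oxygen. On the product side, `[BH2:5][NH2:4]` is aminoborane, with two hydrogens on each of B5 and N4 and no formal charge on either atom. The second product, `[OH:9][C@H:8](c1ccc(F)cc1)C1CC1`, is the secondary alcohol of that ketone: C8-O9 drops to a single bond, O9 is a hydroxyl oxygen, and C8 bears four different groups in one defined configuration as drawn. H5 and H4 have neighbouring atoms as partners on both sides of the reaction, B5 and N4 on the left, C8 and O9 on the right. Both reaction energies are differences between the separate, relaxed molecules of the two sides, product side less reactant side; in this class two molecules become two others; a single level serves throughout, B3LYP-D3(BJ)/def2-SVP in the gas phase, for geometries and harmonic frequencies too. This step's reaction energy: -12.7 kcal/mol in electronic energy, -11.9 kcal/mol with zero-point energy; the correction is +0.8 kcal/mol. The correction is a change in zero-point energy, the energy that every vibration keeps even at absolute zero: the product side's less the reactant side's. Taking every class together, over 2,071 computed steps in which two molecules become two others, none larger than 23 non-hydrogen atoms, the corrections centre on a median of +1.2 kcal/mol, with four in five between -0.2 kcal/mol and +1.8 kcal/mol; where no class is known, add 1.2 kcal/mol to the electronic reaction energy and keep a margin of 1.4 kcal/mol. A step run backwards has the opposite correction, though, so that estimate holds only for steps like those counted. In this one class 296 steps are counted: median correction +1.7 kcal/mol, four fifths of them between +1.1 kcal/mol and +2.2 kcal/mol; this step's own correction lies under that range. The class's rule gives a further step's reaction energy with zero-point energy as its electronic reaction energy plus 1.7 kcal/mol, give or take 0.6 kcal/mol, as far as that range reaches from the median; what the margin covers is the correction's spread, not the error of a reaction energy. For this step the count of molecules alone leads to -11.5 kcal/mol, the calculation to -11.9 kcal/mol: a gap of 0.4 kcal/mol, inside the count's margin of 1.4 kcal/mol. By the class's median, -12.7 kcal/mol plus 1.7 kcal/mol, the estimate for this step is -11.0 kcal/mol: a gap of 0.9 kcal/mol to the computed -11.9 kcal/mol, outside the class's margin of 0.6 kcal/mol; the nearer estimate is the coarser one.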